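`C/[N+:8]([O-:1])=[CH:4]/C#N.COC[C:7](C)=[S:9]`

Bonds first. C4-S9 has to form, and O1-C7 has to form. C4-N8 drops to a single bond. S9-C7 drops to a single bond as well. The step as drawn: `C/[N+:8]([O-:1])=[CH:4]/C#N.COC[C:7](C)=[S:9]>>COC[C@@:7]1(C)[O:1][N:8](C)[C@@H:4](C#N)[S:9]1`. As drawn, from left to right, this step is a 1,3-dipolar cycloaddition of a nitrone to a thiocarbonyl group.

Now I read the two partners atom by atom. In the nitrone, C4 carries a hydrogen and a cyano group. C4 is doubly bonded to N8. N8 carries a methyl group and O1. N8 has the formal plus charge and O1 the formal minus charge. In the thiocarbonyl partner, C7 is doubly bonded to S9. C7 carries a methyl group and a methoxymethyl group. C4 meets S9. O1 meets C7. I walk around the drawn product: O1, N8, C4, S9, C7, and back to O1. That is a ring of five atoms. O1 stays bonded to N8, and N8 keeps its methyl group. C4 keeps the cyano group. C7 keeps both of its carbon groups, so C7 becomes a ring carbon with four single bonds. The formal charges are gone from the product.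

Two things are open: how high the top of the path stands, and where it lies. I set down my terms. The level is B3LYP-D3(BJ)/def2-SVP in the gas phase, the energies are given in electronic energy and a barrier is counted from the complex of the two partners, unless something else is named. By bond order is meant the Wiberg bond order in the IAO basis.

Now to the atoms C4, S9, O1 and C7. Once 1% of the stretch of the path in which the bonds change lies behind, the electronic energy at B3LYP-D3(BJ)/def2-SVP in the gas phase has come to 2.9 kcal/mol above the complex of the two partners; C4-S9 measures 3.00 Å (bond order 0.05), O1-C7 measures 2.57 Å (0.06).

Where does the transition state lie? The transition state is reached at 50% of the stretch of the path in which the bonds change. How high is it? The calculation gives a 7.8 kcal/mol barrier above the complex of the two partners, in electronic energy at B3LYP-D3(BJ)/def2-SVP in the gas phase. Beside it stands a 10.0 kcal/mol barrier above the complex of the two partners, in electronic energy at ωB97M-V/def2-TZVP//B3LYP-D3(BJ)/def2-SVP in the gas phase. How far have the forming bonds come there? The two forming bonds have made 37% of their change in bond order at the transition state, on average: by that measure (under 40% early, over 60% late) it is early; where it lies on the way, in per cent of the stretch, is another measure. The transition state in the calculation is exo, and its reacting atoms form a ring of five atoms. Along the path the bonds change in one stage.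

Now the other side of the transition state, with C4-S9 and O1-C7 in view. Once 73% of the stretch of the path in which the bonds change lies behind, the electronic energy at B3LYP-D3(BJ)/def2-SVP in the gas phase has come to 3.0 kcal/mol above the complex of the two partners; C4-S9 measures 2.28 Å (bond order 0.58), O1-C7 measures 1.74 Å (0.66). From the point at 73% of that stretch the energy has 15.0 kcal/mol yet to fall to the minimum at the product end of the path. The step comes out with a reaction energy of -12.0 kcal/mol between the minima at the two ends of the path, in electronic energy at B3LYP-D3(BJ)/def2-SVP in the gas phase.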